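Let us start with what you can read off the drawing, before any number comes in. Here is the reaction as drawn: `[CH2:9]=[NH+:8][CH2-:2].CCC/[CH:6]=[CH:4]/C>>CCC[C@@H:6]1[CH2:2][NH:8][CH2:9][C@H:4]1C`. Take the first partner, `[CH2:9]=[NH+:8][CH2-:2]`. It is a dipole of three atoms, with N8 in the middle carrying one hydrogen, and with C2 and C9 at its ends. What sits on those two end carbons? Only hydrogens, two on each. The drawing puts a formal positive charge on N8 and a formal negative charge on C2, and it shows C9-N8 as a double bond.

Now the second partner, `CCC/[CH:6]=[CH:4]/C`. Its double bond joins C4 and C6. C4 carries a methyl group, C6 carries a propyl group, and the two groups stand trans across the double bond.

Which bonds have to change? C9 must bond to C4 and C2 must bond to C6, so the new bonds C9-C4 and C2-C6 form and a ring of five atoms closes. C4-C6 drops to a single bond, and C9-N8 drops to a single bond as well. Walk around the product ring and you meet C2, N8, C9, C4 and C6. The nitrogen keeps its hydrogen, and the methyl and propyl groups end up on neighbouring ring carbons.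

Where, then, is the fork? Both paths make the same two bonds. They go by name: the endo path ends in `CCC[C@@H]1CNC[C@H]1C`, and the exo path ends in `CCC[C@H]1CNC[C@@H]1C`. These drawings are mirror images, but the hand shown is arbitrary, since each path gives both enantiomers.

What would you guess from these structures alone? The forecaster reasoned that the two paths would differ only in which alkyl group came close to the dipole. It argued that alkyl groups would bring no orbital help to either path. It judged that a methyl group and a propyl group would weigh about alike against a dipole this small. The forecaster thought that the products would offer no lever either. The forecaster expected that the two barriers would come out about the same.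

Energies are given in electronic energy at ωB97M-V/def2-TZVP//B3LYP-D3(BJ)/def2-SVP in the gas phase and a barrier is counted from the separated molecules, unless something else is named. The blind forecast that the two barriers would come out about the same holds: the barrier in electronic energy above the separated molecules at ωB97M-V/def2-TZVP//B3LYP-D3(BJ)/def2-SVP in the gas phase on the exo path, 2.4 kcal/mol, and that on the endo path, 2.5 kcal/mol, are about the same.

Now follow each path to its transition state. The endo path shows lengths of 2.45 Å for C9-C4 and 2.51 Å for C2-C6 at the endo transition state. The exo path shows lengths of 2.51 Å for C9-C4 and 2.45 Å for C2-C6 at the exo transition state.

Next, set the two barriers against each other. The barrier in electronic energy above the separated molecules at ωB97M-V/def2-TZVP//B3LYP-D3(BJ)/def2-SVP in the gas phase of the endo path and that of the exo path lie 0.1 kcal/mol apart, which counts as about the same. The exo path and the endo path lie too close to name a winner.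

What separates the two transition states, then? Look at one bond at a time. Take the bond at the methyl-bearing carbon: C9-C4 at the exo transition state, 2.51 Å, is longer than that bond at the endo transition state, 2.45 Å. Then the bond at the propyl-bearing carbon: C2-C6 at the endo transition state, 2.51 Å, is longer than that bond at the exo transition state, 2.45 Å.

Lengths tell you where the atoms stand, and for the progress of each bond you need bond orders: bond orders are Wiberg bond orders in the IAO basis, at B3LYP-D3(BJ)/def2-SVP. Take each path on its own. At the endo transition state, C9-C4 and C2-C6 are about equally far along. At the exo transition state, C2-C6 and C9-C4 are about equally far along. Now put them side by side: the two paths are about the same in the share of its change in bond order that C9-C4 has made and the share of its change in bond order that C2-C6 has made, all at the transition state.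

And where on the road does the saddle point stand? The transition state is early in both paths.

What about the far end of each path, the products? The reaction energy in electronic energy between the separate, relaxed molecules of the two sides at ωB97M-V/def2-TZVP//B3LYP-D3(BJ)/def2-SVP in the gas phase on the exo path, -71.5 kcal/mol, and that on the endo path, -71.5 kcal/mol, are about the same.

Last, you may want to see the barriers at the level of the geometries themselves. The barrier in electronic energy above the separated molecules at B3LYP-D3(BJ)/def2-SVP in the gas phase on the exo path, 0.2 kcal/mol, and that on the endo path, 0.3 kcal/mol, are about the same.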